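Read as drawn, each partner offers two distinct reacting positions. The azide `Fc1ccc([N:6]=[N+:8]=[N-:4])cc1` has the fluorophenyl ring on N6, while N8 stands in the middle of the chain and N4 is the bare terminal nitrogen. The alkyne `C[C:7]#[C:5]c1ccoc1` has a methyl group on C7 and a furan ring on C5. The two ends of the triple bond carry different groups, so the azide can meet it in two orientations. Both paths start from the same separated azide and alkyne, and both make two new bonds to the same two carbons. The fork lies in which nitrogen goes to which carbon.

Path 1 is drawn as `Fc1ccc([N:6]=[N+:8]=[N-:4])cc1.C[C:7]#[C:5]c1ccoc1>>C[c:7]1[n:6](-c2ccc(F)cc2)[n:8][n:4][c:5]1-c1ccoc1`: N6-C7 forms and N4-C5 forms. Path 2 is drawn as `Fc1ccc([N:6]=[N+:8]=[N-:4])cc1.C[C:7]#[C:5]c1ccoc1>>C[c:7]1[n:4][n:8][n:6](-c2ccc(F)cc2)[c:5]1-c1ccoc1`: N6-C5 forms and N4-C7 forms. At the transition state of either path the reacting atoms form a ring of five atoms. In `C[c:7]1[c:5](-c2ccoc2)[n:4][n:8][n:6]1-c1ccc(F)cc1` the carbon C7 with its methyl group lies between N6 and C5, and the fluorophenyl and furan rings stand on atoms that are not neighbours. In `C[c:7]1[n:4][n:8][n:6](-c2ccc(F)cc2)[c:5]1-c1ccoc1` N6 and C5 are directly bonded, and the two rings stand on neighbouring atoms.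

The forecaster reasoned that the furan ring would conjugate with the triple bond and polarise it. The forecaster mistakenly thought that N4 would be the electron-richer nitrogen of the azide and that N6 would be the electron-poorer one; in an azide the substituted nitrogen, here N6, is the electron-richer end. From that mistaken premise, the forecaster expected that C5 would accept the bond from N4 best and that C7 would suit N6. The forecaster judged that both pairings would belong to path 1. The forecaster argued that path 2 would place the two rings on neighbouring atoms and force them to twist against each other already in the transition state. The forecaster expected that path 1 would have the lower barrier, and it guessed a definite size for the gap.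

Here the level is ωB97M-V/def2-TZVP//B3LYP-D3(BJ)/def2-SVP in the gas phase, energies are told in electronic energy and a barrier is measured from the separated molecules, save where something else is named. On the ordering of the two barriers, the blind forecast that path 1 would have the lower barrier does not hold: the barrier in electronic energy above the separated molecules at ωB97M-V/def2-TZVP//B3LYP-D3(BJ)/def2-SVP in the gas phase on path 2, 19.8 kcal/mol, is lower than that on path 1, 21.3 kcal/mol. The blind forecast of 2.0 kcal/mol for the gap by which path 1 would lie below the other, both barriers taken in electronic energy above the separated molecules at ωB97M-V/def2-TZVP//B3LYP-D3(BJ)/def2-SVP in the gas phase, came out 3.5 kcal/mol too large.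

In the calculation, path 2 is favoured over path 1, of the paths computed, and the barrier in electronic energy above the separated molecules at ωB97M-V/def2-TZVP//B3LYP-D3(BJ)/def2-SVP in the gas phase of path 1 lies 1.5 kcal/mol above that of path 2. Each path ends at its triazole, and for these two products the reaction energy in electronic energy between the separate, relaxed molecules of the two sides at ωB97M-V/def2-TZVP//B3LYP-D3(BJ)/def2-SVP in the gas phase on path 2, -70.6 kcal/mol, and that on path 1, -70.8 kcal/mol, are about the same.

The transition states are the next question. The charges are IAO charges and the bond orders are of Wiberg's kind, in the IAO basis, at B3LYP-D3(BJ)/def2-SVP. For the place of each saddle point along its path, the transition state is early in both paths. The two paths are about the same in the mean share of their change in bond order that the two forming bonds have made, the charge on N6 and the charge on N4, all at the transition state.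

What differs is how evenly each path makes its two new bonds, and what the alkyne carbons carry. The synchronicity at the transition state of path 2, 0.81, is smaller than that at the transition state of path 1, 0.90. For the two new bonds of path 1, N4-C5 and N6-C7 are about equally far along at the transition state of path 1. The alkyne carbons show a charge of -0.07 e on C5 at the transition state of path 1 and a charge of -0.01 e on C7. The same two atoms show a charge of -0.04 e on C5 at the transition state of path 2 and a charge of -0.02 e on C7.

One further comparison closes the discussion: the barrier in electronic energy above the separated molecules at B3LYP-D3(BJ)/def2-SVP in the gas phase on path 1, 15.7 kcal/mol, is higher than that on path 2, 13.9 kcal/mol.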